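`C[C:9]#[N+:1][O-:3].CN(C)/[CH:4]=[CH:5]/C#N`

Bonds to make: C9-C5 forms, joining a carbon of one molecule to a carbon of the other, and O3-C4 forms, joining the oxygen of the one to the other carbon of the other. In the same step C5-C4 drops to a single bond, and C9-N1, a triple bond as drawn in the reactant, is a double bond in the product. Neither molecule loses a bond outright. The whole step as drawn: `C[C:9]#[N+:1][O-:3].CN(C)/[CH:4]=[CH:5]/C#N>>CN(C)[C@@H:4]1[O:3][N:1]=[C:9](C)[C@H:5]1C#N`.

Now the molecules, one at a time. Acetonitrile oxide is `C[C:9]#[N+:1][O-:3]`. Its reacting atoms are the chain C9, N1, O3. C9 carries a methyl group and has a triple bond to N1. N1 has a formal positive charge and a single bond to O3, which has a formal negative charge.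

The alkene is `CN(C)/[CH:4]=[CH:5]/C#N`, drawn E. C4 and C5 are its two alkene carbons, and each has one hydrogen and one substituent. On C4 sits a dimethylamino group, attached through its nitrogen. On C5 sits a cyano group, attached through its carbon.

The product is `CN(C)[C@@H:4]1[O:3][N:1]=[C:9](C)[C@H:5]1C#N`, and its ring has five atoms, in the order O3, N1, C9, C5, C4. The formal charges are gone. C9 keeps its methyl group and has a double bond to N1, which carries no substituent. C5 is a ring carbon between C9 and C4, and it keeps its cyano group and its hydrogen. C4 is a ring carbon between C5 and O3, and it keeps its dimethylamino group and its hydrogen. So the amino-bearing carbon is bonded to the ring oxygen, and the cyano-bearing carbon is bonded to the carbon with the methyl group. C4 and C5 are both drawn as stereocentres.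

33 reactions that we have computed ourselves make up a card of this reaction's class: each, as drawn, a 1,3-dipolar cycloaddition of a nitrile oxide to an alkene, each with a path that joins its two ends; all of them pair a nitrile oxide with an (E)-1,2-disubstituted alkene, and vary in the group on the nitrile oxide's carbon and in the (E) group on the beta carbon of the unsaturated nitrile. A barrier counts from the separated molecules; all energies are electronic, at ωB97M-V/def2-TZVP//B3LYP-D3(BJ)/def2-SVP in the gas phase. The card's barriers have a median of 14.0 kcal/mol; eight of ten lie between 10.8 kcal/mol and 21.3 kcal/mol. How far such an estimate carries, the members show: left out in turn and given the median of the others, they are missed by 4.5 kcal/mol on the mean; for 9% of them the estimate lies within two kcal/mol. The card's estimate for this reaction, made without it, comes to 15.1 kcal/mol. Computed for this reaction itself, the barrier is 11.3 kcal/mol. Against the card's middle eight tenths this barrier lies inside the span. At 3.8 kcal/mol too high, the estimate's miss is smaller than the card's mean error of 4.5 kcal/mol. At the saddle point, for C9-C5 the card's middle eight tenths run from 2.04 Å to 2.20 Å, the card's estimate is 2.13 Å, the calculated length 2.14 Å; for O3-C4 the card's middle eight tenths run from 2.25 Å to 2.45 Å, the card's estimate is 2.31 Å, the calculated length 2.41 Å. The saddle point is early, judged by how far the bond changes have come.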